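Start with the groups that sit on or next to the reacting atoms, and keep the labels in front of you: `CO[C:8]([CH:9]=[CH2:6])=[CH2:1].N#C/[CH:2]=[CH:5]\C#N>>CO[C:8]1=[CH:9][CH2:6][C@@H:2](C#N)[C@@H:5](C#N)[CH2:1]1`. The step drawn here, read from left to right, is a Diels-Alder reaction. What do you find on the diene, `CO[C:8]([CH:9]=[CH2:6])=[CH2:1]`? It is a chain of four carbons, C1, C8, C9 and C6, with the double bonds C8-C1 and C6-C9 on either side of the single bond C9-C8. C1 and C6 are the two methylene ends, and each bears hydrogens alone. C8 carries a methoxy group through its oxygen, and C9 carries one hydrogen. Now the partner, `N#C/[CH:2]=[CH:5]\C#N`. Here you have one double bond, C2-C5, and each of its carbons bears one cyano group and one hydrogen. The two cyano groups stand cis across that double bond as drawn. Which bonds must change? C6-C2 forms and C1-C5 forms, which joins the methylene ends of the diene to the two carbons of the partner. C2-C5 drops to a single bond. C8-C1 and C6-C9 each drop to a single bond, and C9-C8 rises to a double bond. The methoxy group and the two cyano groups stay as drawn. At the saddle point the reacting atoms form a ring of six atoms, and the shape is endo. What is new in the product, `CO[C:8]1=[CH:9][CH2:6][C@@H:2](C#N)[C@@H:5](C#N)[CH2:1]1`? It has a ring of six carbons, with a cyano group and a hydrogen on each of C2 and C5, now both stereocentres. The geometries come from B3LYP-D3(BJ)/def2-SVP; the barriers, electronic energies in the gas phase, count from the separated molecules. This step's barrier is 10.4 kcal/mol at B3LYP-D3(BJ)/def2-SVP and 13.7 kcal/mol at B3LYP-D3(BJ)/def2-TZVP: it moves by +3.3 kcal/mol. In its class, 3,831 steps computed alike, the same change comes to +4.1 kcal/mol in the median and to between +3.3 kcal/mol and +5.1 kcal/mol in eight of ten: this step lies at the lower edge of that span. The barrier at B3LYP-D3(BJ)/def2-SVP with the class's median added came within 1.0 kcal/mol of the barrier at B3LYP-D3(BJ)/def2-TZVP in eight of ten or more of these steps: allow for as much on a next step of the class. For this step the sum is 14.5 kcal/mol and the barrier at B3LYP-D3(BJ)/def2-TZVP 13.7 kcal/mol: 0.8 kcal/mol apart, within the allowance.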